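The bonds to make and break come straight off the drawn reaction: `C/[N+:4]([CH2-:9])=[CH:5]\C#N.NC(=O)[CH:1]=[CH2:7]>>C[N:4]1[CH2:9][C@H:1](C(N)=O)[CH2:7][C@@H:5]1C#N`. C5-C7 forms and C9-C1 forms, which makes two new carbon-carbon bonds, and no bond has to be broken outright. C7-C1 drops to a single bond, and the carbon-nitrogen double bond of the ylide becomes a single bond as well. C9-N4 is drawn as a single bond on both sides of the arrow. The step drawn here, read from left to right, is a 1,3-dipolar cycloaddition of an azomethine ylide to an alkene.

Now the partners, one at a time. The ylide `[CH2-:9]/[N+:4](C)=[CH:5]/C#N` offers a chain of three atoms: C9, N4 and C5. C9 is a methylene end with the formal negative charge. N4, in the middle, has the formal positive charge and carries a methyl group. C5, at the other end, carries one hydrogen and a cyano group. The alkene `[CH2:7]=[CH:1]C(N)=O` offers two carbons. C1 carries one hydrogen and a primary amide group, and C7 is a plain methylene end. That puts a substituent directly on two of the four carbons that join up: the cyano group on C5 and the amide group on C1.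

Next, the pairing. C5, with its cyano group, joins C7, the carbon with no substituent. C9, whose only neighbour in the ylide is N4, joins C1, the carbon with the amide group. The product `C[N:4]1[CH2:9][C@H:1](C(N)=O)[CH2:7][C@@H:5]1C#N` has a ring of five atoms, running N4, C9, C1, C7, C5 and back to N4. The cyano group sits on C5, right next to N4, and the amide group sits on C1. C7 is the ring methylene between those two carbons, and C9 is the ring methylene between C1 and N4. The methyl group stays on N4, and the formal charges of the ylide are gone in the drawn product. The cyano group and the amide group are drawn unchanged on both sides. C1 and C5 each carry four different groups, and the product is drawn with both as defined stereocentres. The transition state that the calculation finds for this step is endo, with the amide carbonyl group s-cis to the reacting C7-C1 double bond.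

Counted from the complex of the two partners, the energies are electronic, at B3LYP-D3(BJ)/def2-SVP in the gas phase; how far a bond has come is measured by the share made of its change in Wiberg bond order from end to end of the path. 2.1 kcal/mol up to the saddle point, -43.1 kcal/mol from end to end of the path. At the saddle point C5-C7 measures 2.32 Å (bond order 0.30) and C9-C1 measures 2.49 Å (bond order 0.22). At the saddle point the two forming bonds have come 23% of their way on the mean; its class, 258 steps computed alike, has a median of 27%, with eight of ten from 20% to 30%: this step lies inside that span. Up to a reaction energy of -43.0 kcal/mol, their median, these steps make up the more downhill half, with saddle points at a median of 26%; the other half at 27%: within a point of each other: in this class the two halves do not part; this step is of the more downhill half. Three classes computed alike, in the order of their median reaction energies, each with that median and with the median of how far the bonds have come at its saddle points: this step's class, 258 steps: -43.0 kcal/mol, 27%; a rearrangement of an isocyanide to a nitrile, 195 steps: -19.3 kcal/mol, 61%; an azide-tetrazole ring closure, 382 steps: +0.9 kcal/mol, 36%. Within 7 points of the median of this step's class: there lie eight of ten or more of its steps, and so much a next step of the class has to allow for. For steps of this kind the more reliable ωB97M-V/def2-TZVP puts the reaction energy about 9 kcal/mol lower than B3LYP-D3(BJ)/def2-SVP does, which would make it about -52 kcal/mol for this step. At ωB97M-V/def2-TZVP the median reaction energy for this step's class would be about -52 kcal/mol in place of -43.0 kcal/mol. At ωB97M-V/def2-TZVP the median reaction energy for the azide-tetrazole ring closure would be about -5 kcal/mol in place of +0.9 kcal/mol, so over half of the steps counted for it are downhill, not uphill.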